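Good morning, everyone. We begin at the reactant end of the path, with the two molecules on the board and every bond as drawn: `C/[CH:3]=[N+:1](/C)[O-:8].N#CC[N:2]=[CH2:9]>>C[C@H:3]1[N:1](C)[O:8][N:2](CC#N)[CH2:9]1`. As drawn, from left to right, this step is a 1,3-dipolar cycloaddition of a nitrone to an imine. This way round is computed here as a rival to the other one; whether partners of these two kinds take it in an experiment is not said here.

Let me take you through the left-hand side atom by atom. In the nitrone, C3 carries a methyl group and one hydrogen, and a double bond joins it to N1. N1 carries a second methyl group and also O8, and you can see a formal positive charge on N1 and a formal negative charge on O8. In the imine, C9 is a methylene end joined by a double bond to N2, and N2 carries the cyanomethyl group.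

Now turn to the right-hand side. You can read off a new bond from C3 to C9 and a new bond from O8 to N2, so two bonds form. C3-N1 drops to a single bond, and C9-N2 drops to a single bond. The drawn product holds a five-membered ring. Trace it with your finger: C3, N1, O8, N2, C9, and back to C3. The methyl groups stay on C3 and N1, and the cyanomethyl group stays on N2.

We now follow the path, and two conventions come with us. What follows is electronic energy at B3LYP-D3(BJ)/def2-SVP in the gas phase wherever nothing else is named, with each barrier counted from the complex of the two partners. Likewise, by bond order is meant the Wiberg bond order in the IAO basis, by charge the IAO charge.

Put your eye on the pairs C3-C9 and O8-N2: 3% into the stretch of the path in which the bonds change, the electronic energy at B3LYP-D3(BJ)/def2-SVP in the gas phase stands at 7.7 kcal/mol above the complex of the two partners; C3-C9 is 2.63 Å long (bond order 0.06), O8-N2 is 2.57 Å long (0.05).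

Where, on the way to the new bonds C3-C9 and O8-N2, does the transition state lie? The transition state comes at 55% of the stretch of the path in which the bonds change.

How high is the transition state that joins C3 to C9 and O8 to N2? The calculation gives a 24.7 kcal/mol barrier in electronic energy above the complex of the two partners at B3LYP-D3(BJ)/def2-SVP in the gas phase. Beside it stands a 28.0 kcal/mol barrier in electronic energy above the complex of the two partners at ωB97M-V/def2-TZVP//B3LYP-D3(BJ)/def2-SVP in the gas phase.

How far have C3-C9 and O8-N2 come at that transition state? The two forming bonds have made 48% of their change in bond order at the transition state, on average: by that measure (under 40% early, over 60% late) it is central; where it lies on the way, in per cent of the stretch, is another measure. Along the path the bonds change in one stage.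

Now look at C3-C9 and O8-N2 beyond the transition state: 76% into the stretch of the path in which the bonds change, the electronic energy at B3LYP-D3(BJ)/def2-SVP in the gas phase stands at 20.9 kcal/mol above the complex of the two partners; C3-C9 is 1.64 Å long (bond order 0.85), O8-N2 is 1.95 Å long (0.55). The point at 76% of that stretch is not the path's end: its energy stands 8.1 kcal/mol above the minimum at the product end of the path. In the calculation, the step has a 12.8 kcal/mol reaction energy in electronic energy between the minima at the two ends of the path at B3LYP-D3(BJ)/def2-SVP in the gas phase.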